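All right, let us put the step on the board and read it slowly: `N#Cc1cccc([CH2:3][OH:7])c1.C1CC1[CH:5]=[O:6]>>N#Cc1cccc([CH:3]=[O:7])c1.C1CC1[CH2:5][OH:6]`. On the left, C3 carries O7 and two hydrogens, and it stands directly on a benzene ring with a cyano group in the meta position. The partner has C5 as its carbonyl carbon, with O6 doubly bonded to it and a three-membered carbon ring directly beside it. Comparing the two sides, we see that H3 has to leave C3 for C5, and H7 has to leave O7 for O6. So H3-C5 and H7-O6 form, while H3-C3 and O7-H7 break. C3-O7 rises to a double bond, and C5-O6 drops to a single bond.

The step drawn here, read from left to right, is an uncatalysed transfer of two hydrogens from an alcohol to a carbonyl group.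

We locate the saddle point and the minima on both sides at B3LYP-D3(BJ)/def2-SVP, and every other level here is a single point on those structures. What do we want to ask of them? How high does the saddle point stand, what separates the two sides in energy, and how far do those numbers differ from level to level?

Let us fix our convention for the energies: unless something else is named, barriers are counted from the separated molecules and given in electronic energy, in the gas phase, at B3LYP-D3(BJ)/def2-SVP. The calculation starts us off with a barrier of 19.6 kcal/mol above the separated molecules, in electronic energy at B3LYP-D3(BJ)/def2-SVP in the gas phase. For the two sides of the equation, we write down a reaction energy of 0.6 kcal/mol between the separate, relaxed molecules of the two sides, in electronic energy at B3LYP-D3(BJ)/def2-SVP in the gas phase.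

Now we change the basis set and keep the rest. The saddle point now comes with a barrier of 23.6 kcal/mol above the separated molecules, in electronic energy at B3LYP-D3(BJ)/def2-TZVP//B3LYP-D3(BJ)/def2-SVP in the gas phase. In terms of the shift, going from B3LYP-D3(BJ)/def2-SVP to B3LYP-D3(BJ)/def2-TZVP//B3LYP-D3(BJ)/def2-SVP, in electronic energy in the gas phase, raises the barrier, counted from the separated molecules, by 4.0 kcal/mol. Next to that barrier we note a reaction energy of 0.1 kcal/mol between the separate, relaxed molecules of the two sides, in electronic energy at B3LYP-D3(BJ)/def2-TZVP//B3LYP-D3(BJ)/def2-SVP in the gas phase.

Finally, we change both the functional and the basis set. What stands in this new column? On the same geometries we find a barrier of 27.5 kcal/mol above the separated molecules, in electronic energy at M06-2X/6-311+G(d,p)//B3LYP-D3(BJ)/def2-SVP in the gas phase. For the two sides, we enter a reaction energy of 1.0 kcal/mol between the separate, relaxed molecules of the two sides, in electronic energy at M06-2X/6-311+G(d,p)//B3LYP-D3(BJ)/def2-SVP in the gas phase. Setting this barrier beside our starting entry, going from B3LYP-D3(BJ)/def2-SVP to M06-2X/6-311+G(d,p)//B3LYP-D3(BJ)/def2-SVP, in electronic energy in the gas phase, raises the barrier, counted from the separated molecules, by 7.9 kcal/mol.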